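Note to self, groups off the drawing: two methoxy groups on a boron that also carries an allyl chain, and a formyl group on an oxazole ring: `CO[B:3](OC)[CH2:8][CH:2]=[CH2:1].c1coc([CH:6]=[O:4])n1>>CO[B:3](OC)[O:4][C@H:6](c1ncco1)[CH2:1][CH:2]=[CH2:8]`. As drawn, from left to right, this step is an allylboration of an aldehyde.

In `[CH2:1]=[CH:2][CH2:8][B:3](OC)OC`, B3 bears the two methoxy oxygens and the methylene carbon C8. C8 is joined to C2, and C2 is double-bonded to the terminal methylene carbon C1. So the boron has three substituents, and the alkene end that reacts is the one remote from boron, two carbons away from C8. In `[O:4]=[CH:6]c1ncco1`, the five-membered ring holds one oxygen and one nitrogen, and the ring carbon between those two atoms carries C6. C6 bears one hydrogen and is double-bonded to O4.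

Two bonds form and one breaks. C1-C6 forms between the alkene end and the carbonyl carbon. B3-O4 forms between the boron and the carbonyl oxygen. C8-B3 breaks. C2-C8 rises to a double bond, C1-C2 drops to a single bond, and O4-C6 drops to a single bond. At the saddle point the reacting atoms B3, C8, C2, C1, C6 and O4 form a ring of six atoms, a chair.

What is new in `[CH2:8]=[CH:2][CH2:1][C@H:6]([O:4][B:3](OC)OC)c1ncco1`: B3 bears three oxygens, O4 among them; C6 bears O4, its hydrogen, the oxazole ring and C1, and is drawn as a stereocentre; the alkene now lies between C2 and C8, with C8 as its terminal methylene. The oxazole ring and both methoxy groups stand unchanged as drawn.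

On geometries from B3LYP-D3(BJ)/def2-SVP throughout: electronic energies in the gas phase, with barriers from the complex of the two partners. A complex of the two molecules lies 9.6 kcal/mol below them at B3LYP-D3(BJ)/def2-SVP, and the saddle point 1.7 kcal/mol below them: counted from the separated molecules the barrier would be negative, so the barriers here count from the complex. One caution: in a basis of this size each partner borrows the other's basis functions once the two are close, which lowers the complex and the transition state by a few kcal/mol against the separated molecules (basis-set superposition). 7.9 kcal/mol at B3LYP-D3(BJ)/def2-SVP, 11.8 kcal/mol at ωB97M-V/def2-TZVP: this step's barrier moves by +3.9 kcal/mol between the two. Its class, 112 steps computed alike, has a median of +3.5 kcal/mol for that change, with eight of ten from +2.6 kcal/mol to +4.8 kcal/mol: this step lies inside that span. In eight of ten or more of these steps the class's median, added to the barrier at B3LYP-D3(BJ)/def2-SVP, gave the barrier at ωB97M-V/def2-TZVP to within 1.3 kcal/mol: on a next step of the class computed alike allow for that much. For this step the sum is 11.4 kcal/mol and the barrier at ωB97M-V/def2-TZVP 11.8 kcal/mol: 0.4 kcal/mol apart, within the allowance; with nothing added the two barriers lie 3.9 kcal/mol apart; this step is one of the 112 steps counted.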